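Look at the drawing on the board, class: `C1(O[C@@](CCC)(c2cc(ccc2N1)Cl)[C:9]#[CH:1])=O.O(c1ccc([N:5]=[N+:2]=[N-:4])cc1)C>>[n:4]1[n:2][n:5](-c2ccc(cc2)OC)[cH:1][c:9]1[C@@]1(c2c(NC(O1)=O)ccc(Cl)c2)CCC`. On the left you have two molecules. The substrate carries a carbon-carbon triple bond between C1 and C9. C1 bears a hydrogen, and C9 is joined to a ring carbon that also holds a propyl chain and a ring oxygen. That ring has six members and is fused to a chlorinated benzene ring. The anisyl azide has a chain of three nitrogens: N5 is bonded to the methoxyphenyl ring, N2 is the central atom and N4 is the terminal one. What do you find on the right? A new five-membered ring made of C9, C1, N5, N2 and N4. Two bonds form, C1-N5 and C9-N4, and the anisyl group stays on N5.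

The reaction is a cycloaddition of an azide to a terminal alkyne that gives the 1,4-triazole.

Now put yourself in the place of someone with only this drawing. The forecaster had the structures, the bonds that change, the method and the questions, but no number. How high should the barrier be? The forecaster reasoned that the main cost should be bending the azide and the alkyne and breaking the alkyne pi bond. It expected the electronegative ring oxygen near the alkyne to lower the alkyne's acceptor orbital slightly. It expected the methoxyphenyl group to raise the azide's donor orbital. It thought that dispersion contact between the anisyl ring and the chlorinated ring should favour a compact transition state in the gas phase. The forecaster argued that the quaternary carbon next to C9 should add a cost of its own.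

And the two new bonds? The forecaster reasoned that the bond to the unsubstituted N4 should run ahead of the bond to the aryl-bearing N5. It expected C9-N4 to be the shorter of the two at the saddle point and C1-N5 the longer. The forecaster judged that the quaternary centre on C9 and the polarisation of the alkyne should narrow that gap.

Time for the numbers. The source of both energies and geometries is a neural network potential, OrbMol v2. The potential was fitted to ωB97M-V with def2-TZVPD. A small network taught on related steps at the potential's target DFT level corrected geometries and energies alike. The measure is gas-phase electronic energy, from the separate molecules.

What is the barrier, then? The calculation arrives at a barrier that comes to 17.3 kcal/mol. The blind forecast of 17.0 kcal/mol for the barrier lies 0.3 kcal/mol under the calculated value. Set the two sides of the drawing against each other and you get an energy change of -77.1 kcal/mol, between the separate, relaxed molecules of the two sides. One starting conformer underlies the barrier.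

Now look at the transition state itself. Bond orders (Wiberg) and charges were taken from GFN2-xTB. How far have the bonds changed there? The two forming bonds show C1-N5 with a bond order of 0.25 at the transition state and C9-N4 with a bond order of 0.25. On the alkyne side stands C1-C9 with a bond order of 2.59. On the azide side you read N5-N2 with a bond order of 1.45 and N2-N4 with a bond order of 2.09.

What about distances? For reference, the new ring has C1-N5 at 1.35 Å in the path's last minimum and C9-N4 at 1.36 Å at the path's end. Take the bond at the hydrogen-bearing carbon: the optimised structure has a C1-N5 separation of 2.13 Å at the saddle point. The forecast of 2.20 Å for C1-N5 is 0.07 Å longer than the calculated value. Turn now to the partner bond at the ring-bearing carbon. C9-N4 at the transition state, 2.17 Å, is longer than C1-N5, 2.13 Å. The blind forecast of 2.10 Å for C9-N4 in the transition structure is 0.07 Å shorter than the calculated value.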